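The forecaster had no number of the calculation in front of it. It saw the structures, the bonds that change, the level and the medium, and it knew that the boat path was the one asked about.

The step is `CO[Si](OC)(OC)[C:5]([CH2:4][O:7][CH:2]=[CH2:6])=[CH2:1]>>CO[Si](OC)(OC)[C:5](=[CH2:4])[CH2:1][CH2:6][CH:2]=[O:7]`.

The step drawn here, read from left to right, is a Claisen-type [3,3]-sigmatropic rearrangement of an allyl vinyl or allyl aryl ether, sulfide or amine.

What does the drawing itself settle? C6-C1 forms and O7-C4 breaks. C2-O7 rises to a double bond, and so does C4-C5, while C6-C2 and C5-C1 each drop to a single bond. C6 and C1 are the two methylene ends, and the trimethoxysilyl group stands on C5, the central carbon of the allyl part. The reacting atoms make a ring of six atoms, and in the boat they lie roughly as in the boat form of cyclohexane.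

What could be reasoned from that alone? The forecaster reasoned that the step should release energy, since a carbon-oxygen double bond would replace a carbon-carbon double bond and an ether linkage. It expected from this a long forming bond and a moderately stretched breaking bond. The forecaster expected the silyl group to lower the barrier a little by stabilising partial positive character on the allyl part. The forecaster judged that the boat would lie above the corresponding chair in energy and would keep its forming bond slightly longer. From these considerations the forecaster expected a central transition state.

How high is the barrier? Barriers are counted from the reactant at its lowest located minimum; unless something else is named they are given in electronic energy, in the gas phase, at ωB97M-V/def2-TZVP//B3LYP-D3(BJ)/def2-SVP. In the calculation, on the geometries optimised at B3LYP-D3(BJ)/def2-SVP, the saddle point's and those of the minima on both sides, the barrier in electronic energy above the reactant at its lowest located minimum in the gas phase comes to 30.3 kcal/mol at B3LYP-D3(BJ)/def2-SVP, 28.9 kcal/mol at B3LYP-D3(BJ)/def2-TZVP, 37.2 kcal/mol at M06-2X/def2-TZVP, 37.3 kcal/mol at ωB97X-D/def2-SVP and 36.2 kcal/mol at ωB97M-V/def2-TZVP. The blind forecast of 33.0 kcal/mol for the barrier in electronic energy above the reactant at its lowest located minimum at ωB97M-V/def2-TZVP//B3LYP-D3(BJ)/def2-SVP in the gas phase lies 3.2 kcal/mol under the calculated value.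

What does the whole step come to? The calculation arrives at a reaction energy in electronic energy between the separate, relaxed molecules of the two sides at ωB97M-V/def2-TZVP//B3LYP-D3(BJ)/def2-SVP in the gas phase that comes to -17.0 kcal/mol.

What happens once a medium surrounds the molecule? Going from the gas phase to the SMD (solvation model based on density) continuum model of acetonitrile at B3LYP-D3(BJ)/def2-SVP, in electronic energy, moves the barrier, counted from the reactant at its lowest located minimum, by 0.9 kcal/mol, which counts as about the same. Going from the gas phase to the SMD (solvation model based on density) continuum model of toluene at B3LYP-D3(BJ)/def2-SVP, in electronic energy, moves the barrier, counted from the reactant at its lowest located minimum, by 0.7 kcal/mol, which counts as about the same.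

What does the saddle point look like? It is marked by a single imaginary frequency of 444i cm-1, and the path through it has a plain description: the path runs in one stage.

How long is the new bond there? Next to the product's a C6-C1 distance of 1.54 Å at the product end of the path stands a C6-C1 distance of 2.40 Å at the transition state. The forecast of 2.28 Å for C6-C1 is 0.12 Å shorter than the calculated value and counts as a hit.

And the bond that breaks? The computed path starts from an O7-C4 distance of 1.42 Å at the reactant end of the path and passes through an O7-C4 distance of 1.94 Å at the transition state. As for this distance, the forecast of 1.95 Å for O7-C4 is 0.01 Å longer than the calculated value and counts as a hit.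

How far have the bonds come at that point? Charges are IAO charges and bond orders are Wiberg bond orders in the IAO basis, at B3LYP-D3(BJ)/def2-SVP. The two bonds that form and break carry a C6-C1 bond order of 0.30 at the transition state and an O7-C4 bond order of 0.42. Around the ring, the calculation also has a C2-O7 bond order of 1.40 and a C4-C5 bond order of 1.38. Next come a C6-C2 bond order of 1.52 and a C5-C1 bond order of 1.50. C6-C1 has covered 31% of the way to its product bond order, and O7-C4 has covered 56% of the way to its product bond order. O7-C4 is further along than C6-C1 at the transition state. The two forming and breaking bonds have made 43% of their change in bond order on average at the transition state, and the structure has a synchronicity of 0.71 at the transition state. The blind forecast that the transition state would be central holds: this is a central transition state.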